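`C[Si](C)(C)[C:2]([CH2:6][CH2:5][C:7](F)=[CH2:4])=[CH2:1]`

How high is the barrier of this step, and from where is it counted?

Let us begin with the drawing. A trimethylsilyl group sits on C2 and a fluorine sits on C7. Here is the whole step: `C[Si](C)(C)[C:2]([CH2:6][CH2:5][C:7](F)=[CH2:4])=[CH2:1]>>C[Si](C)(C)[C:2](=[CH2:6])[CH2:1][CH2:4][C:7](F)=[CH2:5]`. Each of those two carbons carries a double bond to a methylene end, C2 to C1 and C7 to C4, and the methylene carbons C6 and C5 link them. C4-C1 forms and C5-C6 breaks. C7-C5 rises to a double bond and C6-C2 rises to a double bond, while C4-C7 and C2-C1 each drop to a single bond.

As drawn, from left to right, this step is a Cope rearrangement.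

The molecules on the two sides of this step are the same, though atoms have changed places: the step is degenerate.

From the structures one would expect the silyl group and the fluorine to stay on internal alkene carbons on both sides. The forecaster reasoned that conjugation would stay unchanged. It concluded that the two ends should have the same energy.

Now for the climb between them. The forecaster reasoned that two pi bonds must partly break during the sigma bond exchange. It reasoned that the silyl group on C2 would stabilise the developing radical or allylic character there. It thought the fluorine on C7 would have a roughly neutral effect. The forecaster concluded that the barrier should lie somewhat below that of the parent hydrocarbon.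

The saddle point in the calculation is a chair, a ring of six reacting atoms. Energies are given in electronic energy at ωB97M-V/def2-TZVP//B3LYP-D3(BJ)/def2-SVP in the gas phase and a barrier is counted from the reactant at its lowest located minimum, unless something else is named. Counted that way, the calculation gives a 36.3 kcal/mol barrier at ωB97M-V/def2-TZVP//B3LYP-D3(BJ)/def2-SVP in the gas phase, in electronic energy, above the reactant at its lowest located minimum. The blind forecast of 31.0 kcal/mol for the barrier in electronic energy above the reactant at its lowest located minimum at ωB97M-V/def2-TZVP//B3LYP-D3(BJ)/def2-SVP in the gas phase came out 5.3 kcal/mol too low.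

A second starting point is the minimum at the reactant end of the path. From there the calculation reports a 36.2 kcal/mol barrier at ωB97M-V/def2-TZVP//B3LYP-D3(BJ)/def2-SVP in the gas phase, in electronic energy, above the minimum at the reactant end of the path.

Next comes the level of theory. Level after level on the same structures (the saddle point and the minima on both sides, from B3LYP-D3(BJ)/def2-SVP), the barrier in electronic energy above the reactant at its lowest located minimum in the gas phase reads 32.0 kcal/mol at B3LYP-D3(BJ)/def2-SVP, 32.3 kcal/mol at B3LYP/6-31G(d), 35.6 kcal/mol at ωB97X-D/def2-TZVP and 36.3 kcal/mol at ωB97M-V/def2-TZVP. Now compare two of these with the level that supplied the geometries. Set against B3LYP-D3(BJ)/def2-SVP, B3LYP/6-31G(d)//B3LYP-D3(BJ)/def2-SVP moves the barrier, counted from the reactant at its lowest located minimum, by 0.3 kcal/mol: the two values count as about the same; both barriers are in electronic energy in the gas phase. In the second comparison, set against B3LYP-D3(BJ)/def2-SVP, ωB97X-D/def2-TZVP//B3LYP-D3(BJ)/def2-SVP raises the barrier, counted from the reactant at its lowest located minimum, by 3.6 kcal/mol; both barriers are in electronic energy in the gas phase.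

Last, let us see where the step leads. The computed path ends with a -0.1 kcal/mol reaction energy at ωB97M-V/def2-TZVP//B3LYP-D3(BJ)/def2-SVP in the gas phase, in electronic energy, between the minima at the two ends of the path. It also has a 0.0 kcal/mol reaction energy at B3LYP-D3(BJ)/def2-SVP in the gas phase, in electronic energy, between the minima at the two ends of the path. The step shows a 0.0 kcal/mol reaction energy at ωB97M-V/def2-TZVP//B3LYP-D3(BJ)/def2-SVP in the gas phase, in electronic energy, between the reactant and the product, each at its lowest located minimum. The blind forecast of 0.0 kcal/mol for the reaction energy in electronic energy between the reactant and the product, each at its lowest located minimum at ωB97M-V/def2-TZVP//B3LYP-D3(BJ)/def2-SVP in the gas phase came out exactly right, which counts as a hit.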